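The bonds that have to break in `CN(C)[C@@H]1C[C@@:3]2(C)[N:7]=[N:1][C@@H:5]1[N:8]=[N:6]2>>CN(C)[C@@H]1C[C:3](C)=[N:7][N:1]=[CH:5]1.[N:8]#[N:6]` are C3-N6 and N8-C5. Two bonds break and none forms between new partners. C3-N7 rises to a double bond, C5-N1 rises to a double bond, and N1-N7 drops to a single bond. N6-N8 ends up as the triple bond of the departing dinitrogen.

Reading the reactant for later: C3 and C5 are the bridgeheads. C3 carries the methyl group and C5 a hydrogen. Three bridges of two atoms each join them: N7 and N1; N8 and N6; and a carbon pair, with a methylene next to C3 and the carbon bearing the dimethylamino group next to C5. What stays behind is a six-membered ring made of C3, N7, N1, C5 and that carbon pair.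

As drawn, from left to right, this step is a retro-Diels-Alder loss of dinitrogen from the bicyclic adduct of an azine and an alkene.

Questions for this step. How high is the saddle point above the start? When someone says "the barrier", which number is meant? If the structures stay put and only the method for the energy changes, how far does that number move? And where does the path end?

The level is ωB97M-V/def2-TZVP//B3LYP-D3(BJ)/def2-SVP in the gas phase and the energies are given in electronic energy, unless something else is named; a barrier is counted from the reactant at its lowest located minimum. For this saddle point the calculation arrives at a barrier in electronic energy above the reactant at its lowest located minimum at ωB97M-V/def2-TZVP//B3LYP-D3(BJ)/def2-SVP in the gas phase that comes to 12.0 kcal/mol.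

That is one number for one saddle point. The next look keeps the same structures and changes only the method for the energy. Side by side, with the saddle point and the minima on both sides kept as optimised at B3LYP-D3(BJ)/def2-SVP, the barrier in electronic energy above the reactant at its lowest located minimum in the gas phase comes to 10.4 kcal/mol at B3LYP-D3(BJ)/def2-SVP, 13.7 kcal/mol at PBE0-D3(BJ)/def2-SVP, 14.6 kcal/mol at ωB97X-D/def2-SVP and 12.0 kcal/mol at ωB97M-V/def2-TZVP. Taken one at a time, going from B3LYP-D3(BJ)/def2-SVP to PBE0-D3(BJ)/def2-SVP//B3LYP-D3(BJ)/def2-SVP, in electronic energy in the gas phase, raises the barrier, counted from the reactant at its lowest located minimum, by 3.3 kcal/mol. Likewise, going from B3LYP-D3(BJ)/def2-SVP to ωB97X-D/def2-SVP//B3LYP-D3(BJ)/def2-SVP, in electronic energy in the gas phase, raises the barrier, counted from the reactant at its lowest located minimum, by 4.2 kcal/mol.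

Now the end of the path, the six-membered ring plus dinitrogen. The step closes with a -36.1 kcal/mol reaction energy in electronic energy between the minima at the two ends of the path at B3LYP-D3(BJ)/def2-SVP in the gas phase. Beside it the calculation has a -37.5 kcal/mol reaction energy in electronic energy between the minima at the two ends of the path at ωB97M-V/def2-TZVP//B3LYP-D3(BJ)/def2-SVP in the gas phase.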